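`C=C/[CH:5]=[N+:9](/C)[O-:8].C1[CH:7]=[CH:2]1>>C=C[C@@H:5]1[N:9](C)[O:8][C@H:2]2C[C@@H:7]12`

`C/[N+:9]([O-:8])=[CH:5]/C1CC1.C1[CH:7]=[CH:2]1>>C[N:9]1[O:8][C@@H:2]2C[C@@H:7]2[C@H:5]1C1CC1`

One class holds both reactions shown: taken from left to right as drawn, either one is a 1,3-dipolar cycloaddition of a nitrone to an alkene.

One group is swapped between the two: the vinyl member has a vinyl group on C5, the cyclopropyl member a cyclopropyl group on that atom. On the left-hand side of each reaction stand two separate molecules. One is the nitrone, with a C5-N9 double bond and with a methyl group and O8 on N9; N9 bears a formal plus charge and O8 a formal minus charge. The other is the alkene, a three-membered ring of a methylene carbon and the two atoms of the C7-C2 double bond. On the right-hand side stands one molecule. Two new bonds appear in it, for both members alike: C5-C7 forms and O8-C2 forms. C5-N9 drops to a single bond, C7-C2 drops to a single bond, and the formal charges on N9 and O8 are gone. C5, N9, O8, C2 and C7 make up a ring of five atoms, fused at C2 and C7 to the three-membered ring. The changed group sits directly on C5, an atom whose bonds change, on both sides; on the right-hand side C5 is a member of the five-membered ring.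

What is compared throughout is the electronic reaction energy at B3LYP-D3(BJ)/def2-SVP; in the solvent model no structure is relaxed again: reactants and products stand as optimised in the gas phase; either member's reaction energy is a difference between the separate, relaxed molecules of the two sides: right-hand side less left-hand side; two reaction energies within 1.0 kcal/mol of each other are too close to call; otherwise the more negative one is named as the lower.

The vinyl member's reaction energy in the gas phase amounts to -47.3 kcal/mol, the cyclopropyl member's to -52.5 kcal/mol: a difference of 5.2 kcal/mol, and the cyclopropyl member lies lower.

The reaction energies in a conductor-like polarizable continuum model of acetonitrile are -43.2 kcal/mol (the vinyl member) and -47.7 kcal/mol (the cyclopropyl member): a difference of 4.5 kcal/mol, and the cyclopropyl member lies lower.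

The difference, the cyclopropyl member's reaction energy less the vinyl member's, is what a formal exchange would cost or give: the cyclopropyl member's reaction forwards together with the vinyl member's backwards.

The step from the gas phase to the conductor-like model of acetonitrile changes the reaction energy of the vinyl member by +4.1 kcal/mol and that of the cyclopropyl member by +4.8 kcal/mol; the difference between the two changes by 0.7 kcal/mol, from -5.2 kcal/mol to -4.5 kcal/mol.

For this class the count runs over 286 pairs, which draw on 353 reactions: the median shift of a reaction energy is 3.9 kcal/mol in size, the median change of a difference 0.7 kcal/mol; eight in ten differences change by 1.4 kcal/mol or less; ranking is possible in the gas phase for 195 pairs: in the conductor-like model of acetonitrile the ranking comes out the same in 161, opposite in none, too close to call in 34; this pair is part of that count.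

Looking ahead to the next pair of this class, take the difference as it stands in the gas phase and use that value in the conductor-like model of acetonitrile: eight pairs out of ten stay within 1.4 kcal/mol; of the 195 ranked pairs the ranking survives in 161; one reaction energy alone shifts by 3.9 kcal/mol in the median, at least double the 0.7 kcal/mol of a difference; whether the continuum model is right in itself, these counts do not say.

In this pair the difference changes by 0.7 kcal/mol, within the rule's 1.4 kcal/mol; and the cyclopropyl member keeps the lower reaction energy from the gas phase to the conductor-like model of acetonitrile.

How often such an estimate holds was counted on some computed cases of the class; for further cases it may hold less often.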